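The forecaster had before it the two drawn structures, the list of bonds that change, and the statement of what was to be estimated; it had no geometry of the saddle point, no energy and no bond order. The reactant is `[H]/N=[C:5]1/N[CH:2]=[C:7](C)C[C:8]1=O`, a single ring of six atoms in which C5 bears an exocyclic imine nitrogen and is bonded to a ring nitrogen and to C8, the carbon of the ketone. C2 and C7 are joined by a double bond, and C7 carries a methyl group. The product is `[H]/N=[C:5]1/N[CH:2]1[C:7]1(C)C[C:8]1=O`. Set side by side, the two drawings show what has to change. C8-C5 breaks. C8-C7 forms and closes a three-membered ring that holds the ketone. C5-C2 forms and closes a second three-membered ring that holds the ring nitrogen. C7-C2 drops to a single bond and is what joins the two small rings in the product. The four reacting atoms C8, C5, C2 and C7 make up a ring of four atoms at the transition state.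

From these drawings the forecaster reasoned that the reactant draws stability from conjugation running over C5, the ring nitrogen, the double bond and the ketone. It reasoned that the product would give up this conjugation and would have to pay for two three-membered rings besides. The forecaster concluded that the product should lie high above the reactant, and that the transition state should therefore look like the product. The forecaster pictured the old bond as the one stretched furthest, and it thought that the new bond from C8 would be held back because these two carbons had no bond before and the ring would have to bend sharply. For the barrier the forecaster expected a very high value for a neutral closed-shell rearrangement.

Now the geometry of the saddle point. The calculation gives 1.62 Å for C8-C7 and 1.81 Å for C5-C2 and 2.09 Å for C8-C5 at the transition state. Of the two new bonds, C5-C2 at the transition state, 1.81 Å, is longer than C8-C7, 1.62 Å. A length alone leaves open how much of a bond is there, and for that a definition is needed: by bond order is meant the Wiberg bond order in the IAO basis, by charge the IAO charge, at B3LYP-D3(BJ)/def2-SVP on the data set's geometries. On that measure the calculation gives a C8-C7 bond order of 0.64 at the transition state, a C5-C2 bond order of 0.44 and a C8-C5 bond order of 0.29. The former double bond shows a C7-C2 bond order of 1.10. Expressed as shares of each bond's own change, C8-C7 has made 69% of its change in bond order, and C8-C5 has made 69% of its change in bond order. For the two bonds at C8, at the transition state, C8-C5 and C8-C7 are about equally far along. For the remaining new bond, C5-C2 has made 47% of its change in bond order at the transition state. Over the set, on average the three forming and breaking bonds stand at 61% of their change in bond order.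

The energies need their convention stated: barriers are counted from the reactant as the data set optimised it on its own; unless something else is named they are given in electronic energy, in the gas phase, at B3LYP-D3/TZVP. The energies are the RGD1 data set's own, at B3LYP-D3/TZVP; the set assigned the saddle point to this reaction with a trained classifier and reports no path followed from it at a DFT level; bond orders and charges are ours, at B3LYP-D3(BJ)/def2-SVP on the data set's geometries. What can be said about the link between this saddle point and the two drawn structures is contained in that statement. For the forward direction the calculation gives a barrier of 107.0 kcal/mol in electronic energy at B3LYP-D3/TZVP in the gas phase (above the reactant as the data set optimised it on its own). Between the two sides it gives a reaction energy of 64.4 kcal/mol in electronic energy at B3LYP-D3/TZVP in the gas phase (between the molecules of the two sides, each as the data set optimised it on its own). For the back reaction it gives a 42.7 kcal/mol reverse barrier in electronic energy at B3LYP-D3/TZVP in the gas phase (above the product as the data set optimised it on its own).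

The verdicts can now be taken item by item. On the character of the saddle point: the blind forecast that the transition state would be late holds: the transition state is late. On the breaking bond: the blind forecast of 2.15 Å for C8-C5 at the transition state came out 0.06 Å too long, which counts as a hit. On the new bond of the ketone ring: the forecast of 1.95 Å for C8-C7 came out 0.33 Å too long. On the height of the climb: the blind forecast of 58.0 kcal/mol for the barrier in electronic energy at B3LYP-D3/TZVP in the gas phase (above the reactant as the data set optimised it on its own) came out 49.0 kcal/mol too low.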